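Let us start with what you can read straight off the drawing. The reactant is `CC(=O)N(C)[C:1]([CH2:6][CH2:5][CH:3]=[CH2:9])=[CH2:8]`. C1 carries a nitrogen, and that nitrogen bears a methyl group and an acetyl group. C1 is also doubly bonded to the methylene C8 and singly bonded to the methylene C6. From C6 the chain runs to the methylene C5, then to C3, and C3 is doubly bonded to the terminal methylene C9. So you have two double bonds joined by a chain of three single bonds, with the amide nitrogen standing on C1.

Now look at the product, `CC(=O)N(C)[C:1](=[CH2:6])[CH2:8][CH2:9][CH:3]=[CH2:5]`. What do you notice? As a plain structure it is the same molecule, `C=CCCC(=C)N(C)C(C)=O`; only the labels tell you that the atoms have traded places. The full change is `CC(=O)N(C)[C:1]([CH2:6][CH2:5][CH:3]=[CH2:9])=[CH2:8]>>CC(=O)N(C)[C:1](=[CH2:6])[CH2:8][CH2:9][CH:3]=[CH2:5]`.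

Which bonds have to change? C9-C8 forms, joining the two methylene ends. C5-C6 breaks in the middle of the chain. C3-C5 rises to a double bond, and C6-C1 rises to a double bond. C9-C3 drops to a single bond, and C1-C8 drops to a single bond. Count the reacting atoms: C1, C8, C9, C3, C5 and C6. At the transition state they form a ring of six atoms, and the calculation finds it in the boat shape.

That leaves you with questions. How many stages does the path have? Where along it does the transition state lie? How high is the barrier? And where do the two ends C9 and C8 stand, and the pair C5 and C6, at different places along the way?

Two conventions before we walk. On the bonds, by bond order is meant the Wiberg bond order in the IAO basis, by charge the IAO charge. On the energies, barriers are counted from the minimum at the reactant end of the path; unless something else is named they are given in electronic energy, in the gas phase, at B3LYP-D3(BJ)/def2-SVP.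

How many stages, then? In the calculation, the path has a single stage.

Begin at the reactant end and keep your eye on two distances: the gap between the methylene ends and the bond in the middle of the chain. The computed path shows that at 1% of the stretch of the path in which the bonds change the electronic energy at B3LYP-D3(BJ)/def2-SVP in the gas phase is 16.2 kcal/mol above the minimum at the reactant end of the path, with C9-C8 at 2.64 Å (bond order 0.04), C5-C6 at 1.63 Å (0.92).

Where is the top? Following the path onward, the transition state lies at 52% of the stretch of the path in which the bonds change. By a second yardstick, judged by how far the bond changes have come, the transition state is central.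

How do the two sigma bonds fare on the way? For the one, C9-C8 is half changed at 54% of the stretch of the path in which the bonds change, and for the other, C5-C6 is half changed at 47% of that stretch.

Now step past the top and look at the same two distances again, this time on the product side. There, at 77% of the stretch of the path in which the bonds change the electronic energy at B3LYP-D3(BJ)/def2-SVP in the gas phase is 29.8 kcal/mol above the minimum at the reactant end of the path, with C9-C8 at 1.86 Å (bond order 0.79), C5-C6 at 2.40 Å (0.14).

Finally, how high is the top itself? The optimised saddle point stands for a barrier in electronic energy above the minimum at the reactant end of the path at B3LYP-D3(BJ)/def2-SVP in the gas phase that comes to 38.8 kcal/mol. A single-point energy on the same geometries yields a barrier in electronic energy above the minimum at the reactant end of the path at ωB97M-V/def2-TZVP//B3LYP-D3(BJ)/def2-SVP in the gas phase that comes to 44.7 kcal/mol.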